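The reaction is `NC(=O)/[CH:1]=[CH:6]\[NH:2]N>>NC(=O)[C@@H:1]1[CH-:6][N@@H+:2]1N`, and its drawing places a primary amide group on C1, one hydrogen on C6, and a hydrogen and an amino group on N2. What changes in this step is this: a carbon-nitrogen bond forms and a carbon-carbon double bond becomes a single bond; the class of this step holds steps that start from one molecule, taken from a public data set and computed anew, that share one pattern of such changes with it. Of a structure only the changing bonds, and which of them have an atom in common, decide on membership; 10 non-hydrogen atoms is the largest member's size. The reactant `N[NH:2]/[CH:6]=[CH:1]\C(N)=O` is a neutral open chain in which an amide and a hydrazine are joined through a two-carbon alkene unit. C1 and C6 share the carbon-carbon double bond, C6 is bonded to N2, and the amide group and N2 stand cis across that double bond. N2 and C1 are both bonded to C6, so a new bond between them closes a ring. The new bond N2-C1 forms, and C6-C1 drops to a single bond. At the saddle point the reacting atoms form a ring of three atoms. The product `NC(=O)[C@@H:1]1[CH-:6][N@@H+:2]1N` contains a drawn three-membered ring of two carbons and one nitrogen. In it N2 bears a formal positive charge, its hydrogen and its amino group; C6 bears a formal negative charge and one hydrogen; C1 is a stereocentre bearing the amide group and one hydrogen. Geometries from B3LYP-D3(BJ)/def2-SVP; on them electronic energies in the gas phase, barriers from the minimum at the reactant end of the path. At B3LYP-D3(BJ)/def2-SVP this step's barrier is 84.7 kcal/mol, at ωB97M-V/def2-TZVP 85.0 kcal/mol: a move by +0.3 kcal/mol. Eight of ten of the 96 steps of its class computed alike show a move between -3.4 kcal/mol and +2.8 kcal/mol, with a median of -0.5 kcal/mol: this step lies inside that span. The class's median move is small, -0.5 kcal/mol, so it is the allowance that counts; take the barrier at B3LYP-D3(BJ)/def2-SVP of a next step computed alike and add the median of its class; the barrier at ωB97M-V/def2-TZVP should lie within 3.3 kcal/mol of that: it held in eight of ten or more of these steps. With nothing added this step's barriers at B3LYP-D3(BJ)/def2-SVP and at ωB97M-V/def2-TZVP lie 0.3 kcal/mol apart; adding the median gives 84.2 kcal/mol and leaves 0.8 kcal/mol: within the allowance; for this one step adding the median widens the miss. This step is one of the 96 steps counted.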